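`C[C:5](C)=[CH2:7].C[C:4](=[O:6])[O:10][OH:1]`

What does exchanging one methyl group on C5 of `[CH2:7]=[C:5](C)C` for a methylthio group, which gives `C=C(C)SC`, do to the barrier of oxygen transfer from the peracid `C[C:4](=[O:6])[O:10][OH:1]`, and what does it do to the transition state?

In both alkenes C5 and C7 share the double bond, and C7 is a bare methylene end. `[CH2:7]=[C:5](C)C` has two methyl groups on C5, while `[CH2:7]=[C:5](C)SC` has one methyl group and one methylthio group there, with sulfur bonded straight to C5. The peracid hands over O1: C7-O1 and C5-O1 form, O1-O10 breaks, O1-H1 breaks and H1-O6 forms. The varied group sits on an atom that gains a bond, and C7 is next to that atom.

From the structures one would expect the alkene to push electron density into the oxygen-oxygen bond. The forecaster reasoned that the sulfur lone pairs would conjugate with the pi bond and raise its energy. It reasoned that sulfur should stabilise positive charge at C5 better than a methyl group could. The forecaster expected the methylthio member to have the lower barrier, and it guessed a definite size for the gap.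

What follows is electronic energy at ωB97M-V/def2-TZVP on geometries from B3LYP-D3(BJ)/def2-SVP in the gas phase wherever nothing else is named, with each barrier counted from the separated molecules. The barrier in electronic energy above the separated molecules at ωB97M-V/def2-TZVP//B3LYP-D3(BJ)/def2-SVP in the gas phase of the methylthio member lies 1.1 kcal/mol below that of the methyl member. Concerning the direction of the effect, the blind forecast that the methylthio member would have the lower barrier holds: the barrier in electronic energy above the separated molecules at ωB97M-V/def2-TZVP//B3LYP-D3(BJ)/def2-SVP in the gas phase for the methylthio member, 20.6 kcal/mol, is lower than that for the methyl member, 21.7 kcal/mol. The blind forecast of 4.0 kcal/mol for the gap by which the methylthio member would lie below the other, both barriers taken in electronic energy above the separated molecules at ωB97M-V/def2-TZVP//B3LYP-D3(BJ)/def2-SVP in the gas phase, came out 2.9 kcal/mol too large.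

Now the transition states. By bond order is meant the Wiberg bond order in the IAO basis, by charge the IAO charge, at B3LYP-D3(BJ)/def2-SVP. The transition state is early in both members. The varied group stands on C5. The bonds to ask about next are the two new ones to O1. C5-O1 is further along than O1-H1 at the transition state of the methyl member, and C7-O1 is further along than O1-H1 at the transition state of the methyl member. C7-O1 is further along than C5-O1 at the transition state of the methylthio member, and at the transition state of the methylthio member, O1-O10 is further along than C5-O1.

Then comes the peroxide bond. For O1-O10, at the transition state of the methyl member, O1-O10 is further along than H1-O6, and at the transition state of the methylthio member, H1-O6 is less advanced than O1-O10. Around H1, H1-O6 and O1-H1 are about equally far along at the transition state of the methylthio member. Over all the bonds, the several forming and breaking bonds have made 27% of their change in bond order on average at the transition state of the methyl member, and the several forming and breaking bonds have made 22% of their change in bond order on average at the transition state of the methylthio member. The synchronicity at the transition state of the methylthio member, 0.55, is smaller than that at the transition state of the methyl member, 0.74.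

Next come the reacting atoms. At C5, the carrier of the varied group, the charge on C5 at the transition state of the methylthio member, -0.03 e, is more negative than that at the transition state of the methyl member, 0.15 e. At its neighbour, the charge on C7 at the transition state of the methylthio member, -0.24 e, is more negative than that at the transition state of the methyl member, -0.21 e. On the peracid side, the charge on O10 at the transition state of the methylthio member, -0.32 e, is more positive than that at the transition state of the methyl member, -0.35 e, and the two members are about the same in the charge on O1, the charge on H1 and the charge on O6, all at the transition state.

The methyl member ends at `CC1(C)CO1`, the methylthio member at `CS[C@]1(C)CO1`, each beside `CC(=O)O`. For the whole step, the reaction energy in electronic energy between the separate, relaxed molecules of the two sides at ωB97M-V/def2-TZVP//B3LYP-D3(BJ)/def2-SVP in the gas phase for the methylthio member, -47.8 kcal/mol, is higher than that for the methyl member, -51.0 kcal/mol. Finally, the barrier in electronic energy above the separated molecules at B3LYP-D3(BJ)/def2-SVP in the gas phase for the methylthio member, 7.6 kcal/mol, is lower than that for the methyl member, 10.9 kcal/mol.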